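How high is the barrier when this rhodium hydride hands its hydrogen to the alkene? Here is the step, worth reading slowly before any energy enters the discussion.

`[RhH:5]<-1(<-[CH:3](C[C@@]2(C)C([C@H](SC2=O)C)=O)=[CH2:4]1)(<-[C-:1]#[O+])(<-[P](C1CCCCC1)(C1CCCCC1)C1CCCCC1)<-[C-]#[O+]>>[Rh:5](<-[C-:1]#[O+])([C@@H:3]([CH3:4])C[C@@]1(C)C(=O)[C@@H](C)SC1=O)(<-[P](C1CCCCC1)(C1CCCCC1)C1CCCCC1)<-[C-]#[O+]`

An arrow in the drawing shows a ligand atom that lends electrons to the metal, and neighbouring carbons with arrows are held side-on as one unit. The step is an insertion of an alkene into a rhodium-hydrogen bond that gives the branched alkyl. In the starting complex Rh5 holds tricyclohexylphosphine and two carbon monoxide ligands. The alkene is also on the metal, and H5 sits directly on Rh5. C4 is the bare terminal carbon, while C3 carries a methylene link to a sulfur ring bearing methyl groups and carbonyl groups. As drawn, C4-H5 forms, and Rh5-H5 and Rh5-C4 break. The alkene starts turned across the bond from Rh5 to H5 and must line up on the way. Energies and coordinates were produced by OrbMol v2, a neural network potential.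

The forecaster saw the drawing, the kind of step and a note on the starting form, and no number. The forecaster reasoned that turning the alkene about its axis to the metal cost part of the barrier, by giving up some back-donation and pushing the substituted end toward the neighbouring ligands. The carbon monoxide ligands, as strong acceptors, seemed to make the hydride mobile, which argued for a low barrier. Against that, the forecaster weighed the bulky phosphine crowding C3, which had to finish on the metal as a secondary alkyl with a large branched chain, and placed the barrier moderately above that of a simple terminal alkene. The product looked like a roughly square-planar alkyl, and its crowding and lost coordination seemed to limit the gain to mild exothermicity. The saddle point was pictured as a hydride migration through a ring of Rh5, C3, C4 and H5, with the metal keeping contact with H5, Rh5-H5 stretching only a little and C4-H5 staying long.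

Now to the calculation, with the energies first. OrbMol v2 aims to copy ωB97M-V/def2-TZVPD; a small network taught at that level on similar steps corrected the electronic energies. One arrangement of the ligands was computed. Energies are gas-phase electronic energy, counted from the first minimum. The computation yields a 14.7 kcal/mol barrier. The barrier comes from a single starting conformer. The guess for the barrier, 12.0 kcal/mol, proved 2.7 kcal/mol too low. The end lies 1.6 kcal/mol below the start. The profile also gives 16.3 kcal/mol for the reverse step. On end minus start the forecaster said -5.0 kcal/mol, which is 3.4 kcal/mol too low.

For the geometry, start with the bond the hydrogen leaves. Rh5-H5 is 1.56 Å in the starting form and 1.62 Å at the top of the barrier. The guess of 1.65 Å for Rh5-H5 at the saddle was 0.03 Å too long. Then take the bond it joins. C4-H5 runs from 1.59 Å at the top of the barrier to 1.09 Å in the final form. For C4-H5 at the saddle the forecast was 1.70 Å, 0.11 Å too long. The alkene carbons sit as follows. Rh5-C4 comes to 2.25 Å at the top of the barrier, and Rh5-C3 reads 2.16 Å at the top of the barrier. C3-C4 moves from 1.39 Å through 1.43 Å at the top of the barrier to 1.54 Å. The angle C3-Rh5-H5 measures 77° at the top of the barrier, and the angle Rh5-H5-C4 is 89° at the top of the barrier. In the starting form Rh5-C1 is 1.93 Å, at the top of the barrier 1.97 Å. Zero-point energy is not part of the electronic energies, while a hydrogen moves in this step. The earlier and later steps of the cycle were not calculated.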